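Begin with what the forecaster could see, and what not. It had the two drawn structures, the list of bonds that change, and the name of the method; it had no number from the calculation. You have the same drawing in front of you: `[H]/N=C(/[C:9](C)=[O:2])[CH:1](C)[OH:8]>>[H]/N=C(/[CH:9](C)[OH:2])[C:1](C)=[O:8]`.

What can you read off it? The reactant `[H]/N=C(/[C:9](C)=[O:2])[CH:1](C)[OH:8]` has an imine carbon with two arms. One arm is C9, which carries a methyl group and is double-bonded to O2. The other arm is C1, which carries a methyl group, the hydrogen H1 and the hydroxyl oxygen O8 with its hydrogen H8. Between reactant and product C1-H1 breaks and C9-H1 forms, O8-H8 breaks and O2-H8 forms. C1-O8 rises to a double bond, and C9-O2 drops to a single bond. In the product the ketone and the alcohol have changed arms, and the reacting atoms form a ring of six at the saddle point.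

How did the forecaster go on from there? The forecaster reasoned that both arms carry a methyl group, so that the two sides should be equal in energy. It reasoned that a transition state between two equal sides would be central. H1 was expected to be shared about equally between C1 and C9, so the two partial bonds to H1 should be stretched to one and the same intermediate length. On the barrier, the forecaster argued that H1 would have to bridge two carbons that are not bonded to each other, and it thought such a shift would be costly. The forecaster thought that the transfer of H8 from oxygen to oxygen would be the easier part and would help. It concluded that the hydrogen bridge between the carbons would set the price.

Now the calculation, geometry before energy. At the saddle point it gives 1.72 Å for C9-H1 and 1.08 Å for O2-H8 and 1.52 Å for C1-H1 and 1.41 Å for O8-H8 at the transition state. How far has each bond changed there? You need a definition for that: charges are IAO charges and bond orders are Wiberg bond orders in the IAO basis, at B3LYP-D3(BJ)/def2-SVP on the data set's geometries. On the two bonds to H1: C1-H1 has made 56% of its change in bond order at the transition state, and C9-H1 has made 32% of its change in bond order. On the two bonds to H8: O8-H8 has made 69% of its change in bond order, and O2-H8 has made 68% of its change in bond order. Over all of them, the four forming and breaking bonds have made 56% of their change in bond order on average. The two carbon-oxygen bonds come out as C1-O8 with a bond order of 1.41 and C9-O2 with a bond order of 1.36. And what sort of hydrogen is each of the two? The calculation puts -0.03 e on H1 and 0.34 e on H8.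

Before any energy, a word on the convention: barriers are counted from the reactant as the data set optimised it on its own; unless something else is named they are given in electronic energy, in the gas phase, at B3LYP-D3/TZVP. The RGD1 data set reports no path followed from this saddle point at a DFT level; it assigned the saddle point to this reaction with a trained classifier; the energies, at B3LYP-D3/TZVP, are the set's own, and the bond orders and charges are ours, at B3LYP-D3(BJ)/def2-SVP on the set's geometries. How high is the climb? The calculation gives a barrier of 61.0 kcal/mol in electronic energy at B3LYP-D3/TZVP in the gas phase (above the reactant as the data set optimised it on its own). For the two sides it gives a 0.0 kcal/mol reaction energy in electronic energy at B3LYP-D3/TZVP in the gas phase (between the molecules of the two sides, each as the data set optimised it on its own). The way back has a reverse barrier of 61.0 kcal/mol in electronic energy at B3LYP-D3/TZVP in the gas phase (above the product as the data set optimised it on its own).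

Now the verdicts, one item after the other. On the look of the saddle point: the blind forecast that the transition state would be central holds: the transition state is central. On the breaking bond to H1: the blind forecast of 1.38 Å for C1-H1 at the transition state was 0.14 Å too short, which counts as a hit. On the forming bond to H1: the forecast of 1.38 Å for C9-H1 was 0.34 Å too short. On the height of the climb: the blind forecast of 42.0 kcal/mol for the barrier in electronic energy at B3LYP-D3/TZVP in the gas phase (above the reactant as the data set optimised it on its own) was 19.0 kcal/mol too low.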